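The question is which bonds are made and broken in `CCO[C:9](=[O:7])[C@H:4](C)[Si:6](C)(C)C>>CCO/[C:9]([O:7][Si:6](C)(C)C)=[CH:4]/C`, and what barrier the calculation gives for that change. Si6-O7 has to form and Si6-C4 has to break. The step drawn here, read from left to right, is a 1,3-shift of a silyl group from carbon to oxygen.

The reactant is an ethyl ester of propanoic acid that carries a trimethylsilyl group on the carbon next to the carbonyl carbon. That carbon, C4, is a stereocentre: as drawn, it bears one hydrogen, a methyl group, Si6 and the ester carbon C9, and the drawing gives its configuration. C9 bears the ethoxy group, has a double bond to O7 and is joined to C4 by a single bond. Si6 bears three methyl groups besides its bond to C4. O7 is bonded to C9 alone. The three methyl groups on Si6, the methyl group on C4 and the ethoxy group on C9 are drawn unchanged on both sides of the arrow.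

Two further bonds change in the same step: C4-C9 rises to a double bond and C9-O7 drops to a single bond. The product, an isomer of the reactant, is a silyl ketene acetal. O7 now links C9 to the trimethylsilyl group, C9 bears two oxygens, O7 and the ethoxy oxygen, and C4 bears one hydrogen and the methyl group. C4 is no longer a stereocentre, and the C4-C9 double bond is drawn with the methyl group on C4 trans to the ethoxy group on C9.

Electronic energies in the gas phase, barriers from the reactant at its lowest located minimum; both levels on geometries from B3LYP-D3(BJ)/def2-SVP. Between B3LYP-D3(BJ)/def2-SVP and B3LYP-D3(BJ)/def2-TZVP this step's barrier moves by -1.8 kcal/mol: from 43.0 kcal/mol to 41.2 kcal/mol. Of its class 118 steps are computed alike: for them that move has a median of -1.6 kcal/mol, and eight of ten lie between -2.1 kcal/mol and -1.2 kcal/mol: this step lies inside that span. A next step of this class computed alike: its barrier at B3LYP-D3(BJ)/def2-SVP plus the class's median, give or take 0.5 kcal/mol, is what to expect at B3LYP-D3(BJ)/def2-TZVP: it held in eight of ten or more of these steps. For this step too the sum came within the allowance: 41.4 kcal/mol, 0.2 kcal/mol from its barrier at B3LYP-D3(BJ)/def2-TZVP; without the median added the miss is 1.8 kcal/mol; this step is itself among the 118 steps counted.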